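When people quote the barrier of this step, I keep seeing different numbers for one saddle point, so what does "the barrier" actually mean here?

Start with the drawing, `Fc1ccc(-c2ccc[n:9][c:1]2[N:2]=[N+:8]=[N-:3])cc1>>Fc1ccc(-c2ccc[n:9]3[n:3][n:8][n:2][c:1]23)cc1`. The azide group sits on C1 through N2, and C1 is joined to the ring nitrogen N9 of a pyridine. On the other carbon next to C1 sits a fluorophenyl group. In the product, N9-N3 is a new bond. The product as drawn carries a five-membered ring fused to the pyridine.

As drawn, from left to right, this step is an azide-tetrazole ring closure.

From these structures one would expect the reacting atoms to be held close already. The forecaster reasoned that the azide would only need to turn and swing N3 toward N9. The forecaster thought the main cost would be bending the nearly linear azide into the forming ring. It reasoned that the fluorophenyl group would make N9 a slightly poorer nucleophile and that the barrier would go up a little. The forecaster expected the new bond and ring to be weighed against the azide's lost stabilization. The forecaster concluded that the step would end below the reactant.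

To put a number on the saddle point, fix the convention first: energies are given in electronic energy at ωB97M-V/def2-TZVP//B3LYP-D3(BJ)/def2-SVP in the gas phase, unless something else is named, and a barrier is counted from the reactant at its lowest located minimum. The calculation gives a 19.6 kcal/mol barrier in electronic energy above the reactant at its lowest located minimum at ωB97M-V/def2-TZVP//B3LYP-D3(BJ)/def2-SVP in the gas phase. The blind forecast of 20.0 kcal/mol for the barrier in electronic energy above the reactant at its lowest located minimum at ωB97M-V/def2-TZVP//B3LYP-D3(BJ)/def2-SVP in the gas phase came out 0.4 kcal/mol too high, which counts as a hit.

Now keep that saddle point and change the kind of energy, one term at a time. The first stop is a 19.1 kcal/mol barrier in electronic energy with zero-point energy above the reactant at its lowest located minimum at ωB97M-V/def2-TZVP//B3LYP-D3(BJ)/def2-SVP in the gas phase.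

The enthalpy of activation is the heat that must be taken up per mole to go from the reactant to the saddle point at constant pressure. On that scale the step has an 18.5 kcal/mol barrier in enthalpy above the reactant at its lowest located minimum at ωB97M-V/def2-TZVP//B3LYP-D3(BJ)/def2-SVP in the gas phase.

Free energy comes next, with a 20.0 kcal/mol barrier in free energy (harmonic, 1 atm) above the reactant at its lowest located minimum at ωB97M-V/def2-TZVP//B3LYP-D3(BJ)/def2-SVP in the gas phase. Changing the standard state gives a 20.0 kcal/mol barrier in free energy (harmonic, 1 M) above the reactant at its lowest located minimum at ωB97M-V/def2-TZVP//B3LYP-D3(BJ)/def2-SVP in the gas phase. A separate treatment of the low modes gives a 19.7 kcal/mol barrier in free energy (low modes after Grimme, 1 atm) above the reactant at its lowest located minimum at ωB97M-V/def2-TZVP//B3LYP-D3(BJ)/def2-SVP in the gas phase. With that treatment and the other standard state, the step has a 19.7 kcal/mol barrier in free energy (low modes after Grimme, 1 M) above the reactant at its lowest located minimum at ωB97M-V/def2-TZVP//B3LYP-D3(BJ)/def2-SVP in the gas phase.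

Now hold the kind of energy still and change the method. Here, on the geometries optimised at B3LYP-D3(BJ)/def2-SVP, the saddle point's and those of the minima on both sides, the barrier in electronic energy above the reactant at its lowest located minimum in the gas phase comes to 19.4 kcal/mol at B3LYP-D3(BJ)/def2-SVP, 17.5 kcal/mol at B3LYP/6-31G(d), 21.0 kcal/mol at ωB97X-D/def2-SVP and 19.6 kcal/mol at ωB97M-V/def2-TZVP. Set against the geometry's own level, in electronic energy in the gas phase, the change from B3LYP-D3(BJ)/def2-SVP to B3LYP/6-31G(d)//B3LYP-D3(BJ)/def2-SVP lowers the barrier, counted from the reactant at its lowest located minimum, by 1.9 kcal/mol. Likewise, in electronic energy in the gas phase, the change from B3LYP-D3(BJ)/def2-SVP to ωB97X-D/def2-SVP//B3LYP-D3(BJ)/def2-SVP raises the barrier, counted from the reactant at its lowest located minimum, by 1.6 kcal/mol.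

Last comes the surrounding medium, with four continuum treatments to go through. First, going from the gas phase to a conductor-like polarizable continuum model of toluene at B3LYP-D3(BJ)/def2-SVP, in electronic energy, moves the barrier, counted from the reactant at its lowest located minimum, by 0.3 kcal/mol, which counts as about the same. Next, going from the gas phase to the SMD (solvation model based on density) continuum model of toluene at B3LYP-D3(BJ)/def2-SVP, in electronic energy, moves the barrier, counted from the reactant at its lowest located minimum, by 1.0 kcal/mol, which counts as about the same. Then, going from the gas phase to a conductor-like polarizable continuum model of acetonitrile at B3LYP-D3(BJ)/def2-SVP, in electronic energy, moves the barrier, counted from the reactant at its lowest located minimum, by 0.7 kcal/mol, which counts as about the same. Finally, going from the gas phase to the SMD (solvation model based on density) continuum model of acetonitrile at B3LYP-D3(BJ)/def2-SVP, in electronic energy, lowers the barrier, counted from the reactant at its lowest located minimum, by 1.5 kcal/mol.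

That leaves where the step leads. The path ends with a reaction energy of -6.0 kcal/mol in electronic energy between the minima at the two ends of the path at ωB97M-V/def2-TZVP//B3LYP-D3(BJ)/def2-SVP in the gas phase. The two sides show a reaction energy of -6.0 kcal/mol in electronic energy between the separate, relaxed molecules of the two sides at ωB97M-V/def2-TZVP//B3LYP-D3(BJ)/def2-SVP in the gas phase. The geometry's own level has a reaction energy of -1.6 kcal/mol in electronic energy between the minima at the two ends of the path at B3LYP-D3(BJ)/def2-SVP in the gas phase. The blind forecast of -5.0 kcal/mol for the reaction energy in electronic energy between the separate, relaxed molecules of the two sides at ωB97M-V/def2-TZVP//B3LYP-D3(BJ)/def2-SVP in the gas phase came out 1.0 kcal/mol too high, which counts as a hit.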